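The forecaster thought at once of a ring opening. In `ON[C:1]12N[N:6]1[CH:7]=[CH:5]2` the carbon C1 carries the hydroxylamino group and belongs to two small rings as drawn. One has three members: C1, N6 and the nitrogen that bears a hydrogen. The other has four members: C1, N6, C7 and C5. The bond C1-N6 is common to both rings. In the product `ON[c:1]1[nH][n:6][cH:7][cH:5]1` it is gone, and the same atoms make up one ring of five.

What would the release of energy be? The forecaster reasoned that two small rings open at once and that a delocalised ring of five arises. It expected a very exothermic step on these grounds.

How high should the climb be? The forecaster pictured the all-carbon relative of this opening as sluggish, and it thought that the nitrogen atoms would change this. The lone pair on N6 was expected to assist the stretching of the shared bond. The hydroxylamino nitrogen should, in the forecaster's view, feed electron density into C1 as the bond lengthens. The neighbouring double bond was expected to spread out whatever density emerges at N6 and C5. The forecaster concluded that a barrier would remain all the same, because the bridgehead would have to flatten and the orbitals at C1 and N6 would have to realign.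

Where along the path should the saddle point lie? The forecaster reasoned that a step releasing so much energy would have an early transition state. It expected the breaking bond to be stretched only somewhat beyond its usual length there, with delocalisation in the ring just starting.

Now to the calculation, beginning with the geometry. The optimised starting structure has C1-N6 measuring 1.49 Å at the reactant end of the path. At the saddle point, which shows a single imaginary frequency of 525i cm-1, the same contact appears as C1-N6 measuring 1.79 Å at the transition state. On this distance, the forecast of 2.05 Å for C1-N6 came out 0.26 Å too long.

The energies come next, and a word on conventions is needed: energies are given in electronic energy at ωB97M-V/def2-TZVP//B3LYP-D3(BJ)/def2-SVP in the gas phase, unless something else is named, and a barrier is counted from the minimum at the reactant end of the path. Breaking the shared bond releases energy, with a reaction energy of -78.9 kcal/mol in electronic energy between the minima at the two ends of the path at ωB97M-V/def2-TZVP//B3LYP-D3(BJ)/def2-SVP in the gas phase. The climb to the saddle point comes out as a barrier of 8.1 kcal/mol in electronic energy above the minimum at the reactant end of the path at ωB97M-V/def2-TZVP//B3LYP-D3(BJ)/def2-SVP in the gas phase. The blind forecast of 18.0 kcal/mol for the barrier in electronic energy above the minimum at the reactant end of the path at ωB97M-V/def2-TZVP//B3LYP-D3(BJ)/def2-SVP in the gas phase came out 9.9 kcal/mol too high.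

How does the path run, and how far have the bonds come at its top? In the calculation the path runs in one stage. For what follows, by bond order is meant the Wiberg bond order in the IAO basis, by charge the IAO charge, at B3LYP-D3(BJ)/def2-SVP. The breaking bond is found as C1-N6 with a bond order of 0.51 at the transition state, and C1-N6 stands at 47% of its change in bond order. Around the ring the computed values are C1-C5 with a bond order of 0.96, C7-C5 with a bond order of 1.79 and C7-N6 with a bond order of 1.09. As to the place of the saddle point along the path, the blind forecast that the transition state would be early does not hold: this is a central transition state.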